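Reading the groups at the reacting atoms straight off the drawing, for my own later use: `COC(=O)[C:3](C#N)=[N+:7]=[N-:6].C[C:8]#[C:1]C#N>>COC(=O)[C@@:3]1(C#N)[N:7]=[N:6][C:8](C)=[C:1]1C#N`.

The step drawn here, read from left to right, is a 1,3-dipolar cycloaddition of a diazo compound to an alkyne.

C3 is the diazo carbon of `COC(=O)[C:3](C#N)=[N+:7]=[N-:6]`. It carries a methyl ester group and a cyano group and has no hydrogen. Next to it stands N7, with the formal plus charge, and at the end of the chain stands N6, with the formal minus charge. That makes a three-atom unit: C3, N7, N6. The partner is `C[C:8]#[C:1]C#N`, with its triple bond between C8 and C1. C8 carries a methyl group and C1 carries a cyano group, so neither alkyne carbon has a hydrogen. The two ends of the alkyne differ, and so do the two ends of the three-atom unit, which means two orientations can be drawn. The one drawn here pairs C3 with C1 and N6 with C8.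

Two bonds form. C3-C1 is the new bond between the diazo carbon and the cyano-bearing alkyne carbon. N6-C8 is the new bond between the end nitrogen and the methyl-bearing alkyne carbon. In the same step, C3-N7 drops to a single bond and C1-C8 drops to a double bond. N7-N6 is drawn double on both sides of the arrow. No atom leaves, and the ester group and both cyano groups are untouched as drawn.

What is new in the product is a five-membered ring through C3, N7, N6, C8 and C1, with no formal charges, and C3 is now a stereocentre bearing the ester group, a cyano group, N7 and C1.

The geometries come from B3LYP-D3(BJ)/def2-SVP; the barriers, electronic energies in the gas phase, count from the separated molecules.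

This step's barrier reads 18.6 kcal/mol at B3LYP-D3(BJ)/def2-SVP and 21.5 kcal/mol at B3LYP-D3(BJ)/def2-TZVP, a move by +2.9 kcal/mol.

Over 226 steps of the class, computed alike, that change has a median of +2.8 kcal/mol; its middle eight tenths run from +1.8 kcal/mol to +4.6 kcal/mol: this step lies inside that span.

In eight of ten or more of these steps the class's median, added to the barrier at B3LYP-D3(BJ)/def2-SVP, gave the barrier at B3LYP-D3(BJ)/def2-TZVP to within 1.8 kcal/mol: on a next step of the class computed alike allow for that much.

For this step too the sum came within the allowance: 21.4 kcal/mol, 0.1 kcal/mol from its barrier at B3LYP-D3(BJ)/def2-TZVP.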